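Question: how high are the barriers of the four paths by which `COc1ccco1` and `C/C=C\C#N` can combine, and what sets their transition states apart?

In `CO[c:7]1o[cH:1][cH:2][cH:9]1` the methoxy group sits on C7, which is bonded to the ring oxygen and to C9. C1, on the other side of that oxygen, carries a hydrogen and is bonded to C2. C7 and C1 are thus the two ends of the carbon chain C7, C9, C2, C1 in this five-membered ring. In `C/[CH:4]=[CH:5]\C#N` the double bond joins C4, which bears the methyl group, to C5, which bears the cyano group, and the two groups stand cis. Each end of the one molecule can bond to either end of the other, so the fork has two branches. On the ortho paths C7-C5 and C1-C4 form, which puts the carbon with the cyano group next to the carbon with the methoxy group. On the meta paths C7-C4 and C1-C5 form. In all four paths C9-C2 rises to a double bond, C7-C9 and C2-C1 drop to single bonds, and C4-C5 drops to a single bond. Each branch comes in an endo and an exo form, which gives the endo ortho, exo ortho, endo meta and exo meta paths. In each of them the reacting atoms form a ring of six atoms at the transition state. The endo ortho path is `CO[c:7]1o[cH:1][cH:2][cH:9]1.C/[CH:4]=[CH:5]\C#N>>CO[C@@:7]12O[C@@H:1]([CH:2]=[CH:9]1)[C@@H:4](C)[C@H:5]2C#N`, and the endo meta path is `CO[c:7]1o[cH:1][cH:2][cH:9]1.C/[CH:4]=[CH:5]\C#N>>CO[C@:7]12O[C@H:1]([CH:2]=[CH:9]1)[C@H:5](C#N)[C@@H:4]2C`. In every product C7 and C1 stay joined through the ring oxygen, through C9 and C2, and through the new link of C4 and C5.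

From the structures one would expect the methoxy group on C7 to push electron density toward C1, which should then be the strongest nucleophilic site. The forecaster reasoned that the cyano group would make C4 the most electrophilic carbon of the double bond. The forecaster expected that C1 with C4 and C7 with C5 would be the matched pairing, and that both ortho paths would have barriers below those of both meta paths. It reasoned that the endo form should have the barrier below that of the exo form within each branch, because the methyl group would be placed worse on the exo form.

The level is ωB97M-V/def2-TZVP//B3LYP-D3(BJ)/def2-SVP in the gas phase and the energies are given in electronic energy, unless something else is named; a barrier is counted from the separated molecules. The blind forecast that the barriers would rise in the order the endo ortho path, the exo ortho path, the endo meta path and the exo meta path holds as far as the calculation tells them apart: in rising order of the barrier in electronic energy above the separated molecules at ωB97M-V/def2-TZVP//B3LYP-D3(BJ)/def2-SVP in the gas phase: the endo ortho path, 17.4 kcal/mol, and the exo ortho path, 18.3 kcal/mol, about the same; the endo meta path, 20.4 kcal/mol; the exo meta path, 22.9 kcal/mol.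

Among the ortho paths, the barrier in electronic energy above the separated molecules at ωB97M-V/def2-TZVP//B3LYP-D3(BJ)/def2-SVP in the gas phase of the endo ortho path and that of the exo ortho path lie 0.9 kcal/mol apart, which counts as about the same. The endo ortho path and the exo ortho path lie too close to name a winner. The endo meta path stands beside the endo ortho path here: the barrier in electronic energy above the separated molecules at ωB97M-V/def2-TZVP//B3LYP-D3(BJ)/def2-SVP in the gas phase of the endo meta path lies 3.0 kcal/mol above that of the endo ortho path. The exo meta path stands beside it too: the barrier in electronic energy above the separated molecules at ωB97M-V/def2-TZVP//B3LYP-D3(BJ)/def2-SVP in the gas phase of the exo meta path lies 5.5 kcal/mol above that of the endo ortho path.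

The geometry's own functional gives a second set of barriers. In that set the ortho paths have a barrier of 13.6 kcal/mol in electronic energy above the separated molecules at B3LYP-D3(BJ)/def2-SVP in the gas phase on the endo ortho path and a barrier of 13.4 kcal/mol in electronic energy above the separated molecules at B3LYP-D3(BJ)/def2-SVP in the gas phase on the exo ortho path. The meta paths have a barrier of 16.9 kcal/mol in electronic energy above the separated molecules at B3LYP-D3(BJ)/def2-SVP in the gas phase on the endo meta path and a barrier of 19.6 kcal/mol in electronic energy above the separated molecules at B3LYP-D3(BJ)/def2-SVP in the gas phase on the exo meta path.

Now the reaction energies. In rising order of the reaction energy in electronic energy between the separate, relaxed molecules of the two sides at ωB97M-V/def2-TZVP//B3LYP-D3(BJ)/def2-SVP in the gas phase: the endo meta path, -16.3 kcal/mol, and the endo ortho path, -15.9 kcal/mol, about the same; the exo meta path, -14.8 kcal/mol, and the exo ortho path, -14.1 kcal/mol, about the same. Does the reaction energy go along with the barrier here? Among the four paths, in two of the three pairs that differ in both, the lower barrier in electronic energy above the separated molecules at ωB97M-V/def2-TZVP//B3LYP-D3(BJ)/def2-SVP in the gas phase goes with the lower reaction energy between the separate, relaxed molecules of the two sides, in the other one with the higher: the two do not go one way together; in two further pairs the barrier differs though the reaction energy does not.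

What happens at the transition states themselves? The charges are IAO charges and the bond orders are of Wiberg's kind, in the IAO basis, at B3LYP-D3(BJ)/def2-SVP. The transition state is central in all four paths. How far have the new bonds come? On the ortho paths, on average the two forming bonds stand at 43% of their change in bond order at the transition state of the endo ortho path, and on average the two forming bonds stand at 41% of their change in bond order at the transition state of the exo ortho path. On the meta paths, on average the two forming bonds stand at 45% of their change in bond order at the transition state of the endo meta path, and on average the two forming bonds stand at 47% of their change in bond order at the transition state of the exo meta path.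

How evenly do the two new bonds advance? On the ortho paths, C1-C4 is further along than C7-C5 at the transition state of the endo ortho path, and at the transition state of the exo ortho path, C7-C5 is less advanced than C1-C4. On the meta branch, at the transition state of the exo meta path, C7-C4 and C1-C5 are about equally far along. Over all four paths, in rising order of the synchronicity at the transition state: the exo ortho path, 0.50; the endo ortho path, 0.62; the endo meta path, 0.91, and the exo meta path, 0.96, about the same.

Charges come next, for C1, C4 and C5. The endo ortho path shows C1 with a charge of 0.04 e at the transition state of the endo ortho path, C5 with a charge of -0.29 e and C4 with a charge of -0.09 e. The exo ortho path shows C1 with a charge of 0.04 e at the transition state of the exo ortho path, C5 with a charge of -0.31 e and C4 with a charge of -0.08 e. The endo meta path shows C1 with a charge of 0.06 e at the transition state of the endo meta path, C4 with a charge of -0.13 e and C5 with a charge of -0.22 e. The exo meta path shows C1 with a charge of 0.06 e at the transition state of the exo meta path, C4 with a charge of -0.14 e and C5 with a charge of -0.21 e.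

At C7, the carbon with the methoxy group, in rising order of the charge on C7 at the transition state: the endo meta path, 0.37 e, and the exo meta path, 0.37 e, about the same; the endo ortho path, 0.41 e, and the exo ortho path, 0.43 e, about the same. Does the charge on C7 at the transition state go along with the barrier?

Among the four paths, in every pair that differs in both, the lower barrier in electronic energy above the separated molecules at ωB97M-V/def2-TZVP//B3LYP-D3(BJ)/def2-SVP in the gas phase goes with the more positive charge on C7 at the transition state; in one further pair the barrier differs though that charge does not.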